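`F[C:5]F.C[C:8](C)=[CH:4]C1OCCO1`

Two fluorines sit on C5 and two methyl groups on C8 in the step drawn as `F[C:5]F.C[C:8](C)=[CH:4]C1OCCO1>>C[C:8]1(C)[C:5](F)(F)[C@@H:4]1C1OCCO1`. C4 carries one hydrogen and a dioxolane ring, joined through the ring carbon that lies between the two ring oxygens.

As drawn, from left to right, this step is an addition of a singlet carbene to an alkene (cyclopropanation).

What are the molecules on the left? One is difluorocarbene, with C5 as its carbene carbon. The other is an alkene with its double bond between C8 and C4, and the two ends of that bond differ: C8 bears no hydrogen and C4 bears one.

What stands on the right? A single molecule, a cyclopropane, with one three-membered ring and the five-membered dioxolane ring linked by a single bond.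

Which bonds are new, and which are gone? C5-C8 forms, and C5-C4 forms. Both new bonds end at the carbene carbon, which has two bonds on the left and four on the right. No bond breaks outright; C8-C4 drops to a single bond.

What does the drawing add at C4? The product is drawn with a defined configuration there, at its one stereocentre.

The level is B3LYP-D3(BJ)/def2-SVP in the gas phase, for geometries and harmonic frequencies too; a reaction energy here is the product side's energy less the reactant side's, taken between the separate, relaxed molecules of the two sides; throughout this class two molecules become one.

For this step the calculation gives a reaction energy of -57.4 kcal/mol in electronic energy and of -53.1 kcal/mol with zero-point energy: its correction is +4.3 kcal/mol.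

The correction is a change in zero-point energy, the energy that every vibration keeps even at absolute zero: two molecules end as one, so free motion has turned into further vibrations, and the product side holds more zero-point energy.

Across all classes, over 22,029 computed steps in which two molecules become one (none larger than 28 non-hydrogen atoms), the correction has a median of +4.5 kcal/mol, and four in five lie between +3.4 kcal/mol and +5.6 kcal/mol; where no class is known, add 4.5 kcal/mol to the electronic reaction energy and keep a margin of 1.1 kcal/mol. That margin comes from the classes counted, most of them cycloadditions, and holds less often outside them.

Among 134 counted steps of this class the median correction is +4.0 kcal/mol; +3.6 kcal/mol to +4.3 kcal/mol holds four in five; this step's own correction lies at the upper end of that range.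

The reaction energy with zero-point energy of a further step of this class is estimated by its electronic reaction energy plus 4.0 kcal/mol, the margin being 0.4 kcal/mol, as far as that range reaches from the median; a margin here is on the correction alone, not on the reaction energy's own accuracy.

For this step the count of molecules alone leads to -52.9 kcal/mol, the calculation to -53.1 kcal/mol: a gap of 0.2 kcal/mol, inside the count's margin of 1.1 kcal/mol.

By the class's median, -57.4 kcal/mol plus 4.0 kcal/mol, the estimate for this step is -53.4 kcal/mol: a gap of 0.3 kcal/mol to the computed -53.1 kcal/mol, inside the class's margin of 0.4 kcal/mol; of the two the rule by the count of molecules lands nearer.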